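Start with the drawing and look at which groups sit on the reacting atoms: `COC(=O)[N-:4][N+:2](C)=[CH2:7].C[C:5](CO)=[CH2:1]>>COC(=O)[N:4]1[N:2](C)[CH2:7][C@:5](C)(CO)[CH2:1]1`. On the left, N4 carries the formal negative charge and a methoxycarbonyl group. Its neighbour N2 carries the formal positive charge and a methyl group, and N2 is double-bonded to C7, a methylene end. On the right you have the alkene. What sits on it? C5 carries a methyl group and a hydroxymethyl group, and C1 is a plain methylene end.

As drawn, from left to right, this step is a 1,3-dipolar cycloaddition of an azomethine imine to an alkene.

Which atoms get joined? Two bonds form, C7-C5 and N4-C1. What gives way for them? The C7-N2 double bond drops to a single bond, and C5-C1 drops to a single bond as well. The product as drawn holds a five-membered ring. Walk round it: N4, N2, C7, C5, C1, and back to N4. What about the formal charges? They are gone there: N2 and N4 are both neutral, N2 still holds its methyl group and N4 its methoxycarbonyl group. And C5 now has four carbon neighbours, namely C7, C1, the methyl carbon and the hydroxymethyl carbon, and the product is drawn with a defined stereocentre there.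

Two conventions come next, and you need both for the walk along the path. Energies are given in electronic energy at B3LYP-D3(BJ)/def2-SVP in the gas phase and a barrier is counted from the complex of the two partners, unless something else is named. By bond order is meant the Wiberg bond order in the IAO basis, by charge the IAO charge.

Now follow the path from the reactant end. Keep your eye on two pairs of atoms, C7 with C5 and N4 with C1. Where do they stand near the start of the stretch, and what is the energy there? At 2% of the stretch of the path in which the bonds change, the electronic energy at B3LYP-D3(BJ)/def2-SVP in the gas phase is 7.7 kcal/mol above the complex of the two partners, with C7-C5 at 2.85 Å (bond order 0.05), N4-C1 at 2.57 Å (0.07).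

Next comes the saddle point. Where does the transition state lie? 45% of the stretch of the path in which the bonds change lies before the transition state. How high is it? The climb to it comes out as a barrier of 14.6 kcal/mol in electronic energy above the complex of the two partners at B3LYP-D3(BJ)/def2-SVP in the gas phase. Beside it stands a barrier of 18.0 kcal/mol in electronic energy above the complex of the two partners at ωB97M-V/def2-TZVP//B3LYP-D3(BJ)/def2-SVP in the gas phase.

How far have the two forming bonds come at the saddle point? At the transition state the two forming bonds stand, on average, at 33% of their change in bond order; under 40% counts as early and over 60% as late, so it is early; the per cent of the stretch measures something else, the place on the way. Along the path the bonds change in one stage.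

Now go to the close of the stretch and look at C7-C5 and N4-C1 once more. What lengths and bond orders do they show there? At 98% of the stretch of the path in which the bonds change, the electronic energy at B3LYP-D3(BJ)/def2-SVP in the gas phase is 21.3 kcal/mol below the complex of the two partners, with C7-C5 at 1.61 Å (bond order 0.93), N4-C1 at 1.62 Å (0.90). The path goes on beyond the point at 98% of that stretch: the energy there is still 13.6 kcal/mol above the minimum at the product end of the path. The step has a -34.9 kcal/mol reaction energy in electronic energy between the minima at the two ends of the path at B3LYP-D3(BJ)/def2-SVP in the gas phase.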